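Reading the drawing for what sits at the reacting atoms: two methyl groups flank one carbon, a single methyl group is on the other, and a hydroxyl group is on a nitrogen, in `C[CH2:7]C.C[C-:9]=[N+:2]=[N:8]O>>C/[C:9](=[N:2]/[NH:8]O)[CH:7](C)C`. In this step, as in every member of its class, a carbon-carbon bond forms, a hydrogen-nitrogen bond forms, a carbon-hydrogen bond breaks and a nitrogen-nitrogen double bond becomes a single bond; the members are steps that start from two molecules, all from a public data set and recomputed here. Membership goes by the changing bonds and by which of them share an atom, not by what else the molecules bear; the largest member has 9 non-hydrogen atoms.

Notes on the step itself. One molecule is plain propane, `C[CH2:7]C`. Its reacting atom is the central carbon C7, which carries the two methyl groups, H7 and one further hydrogen. The other molecule is `C[C-:9]=[N+:2]=[N:8]O`, an open chain with C9 and N8 at the two ends of the reacting stretch and N2 between them. C9 carries the methyl group and the formal negative charge. N2 carries the formal positive charge and has a double bond drawn to each neighbour. N8 carries the hydroxyl group.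

Now the changes. Propane comes apart at C7-H7, which breaks, and its two pieces end up on opposite ends of the chain. On one end, C7-C9 forms as a new bond. On the other, N8-H7 forms as a new bond. N8-N2 drops to a single bond.

The product is the one neutral molecule `C/[C:9](=[N:2]/[NH:8]O)[CH:7](C)C`. C9 now bears its methyl group and an isopropyl group attached through C7, and N8 bears its hydroxyl group and the former H7.

In this class two molecules meet at the saddle point; level, geometries and harmonic frequencies: B3LYP-D3(BJ)/def2-SVP; ideal gases, 298.15 K, 1 atm each; barriers count from the separated molecules. To the electronic barrier are added the changes in zero-point energy and thermal enthalpy and the entropy term, which is minus the temperature times the change in entropy. This step's barrier goes from 37.5 kcal/mol in electronic energy to 47.3 kcal/mol in free energy: by +9.8 kcal/mol. +12.0 kcal/mol is the entropy term by itself: where two molecules moved and turned freely, one unit does so at the saddle point, and the rest has become vibration. The class is counted over 36 steps: their median correction is +9.2 kcal/mol, and four in five of them fall between +8.4 kcal/mol and +10.7 kcal/mol; the step told here lies inside that range. Adding 9.2 kcal/mol to the electronic barrier of each of these steps gave the one in free energy to within 1.5 kcal/mol in at least four cases in five: the margin to keep. On this step the rule predicts 46.7 kcal/mol, the calculation finds 47.3 kcal/mol, 0.6 kcal/mol away, inside the margin.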